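`CC[c:3]1o[cH:7][cH:8][cH:9]1.c1coc(C[CH:2]=[O:6])c1`

Look first at the ring of six reacting atoms at the saddle point: C3, C9, C8, C7, O6 and C2. Where do those atoms come from? Here is the reaction as drawn: `CC[c:3]1o[cH:7][cH:8][cH:9]1.c1coc(C[CH:2]=[O:6])c1>>CC[C@:3]12O[C@H:7]([CH:8]=[CH:9]1)[O:6][C@H:2]2Cc1ccco1`. You can read the first four atoms off the ring of `CC[c:3]1[cH:9][cH:8][cH:7]o1`, a ring of five atoms in which an oxygen links C3 and C7, and C3 carries the ethyl group. The other two are the aldehyde group of `[O:6]=[CH:2]Cc1ccco1`, with C2 doubly bonded to O6. C2 also carries a methylene group, which leads on to a second ring of the same kind.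

Now compare the two sides. Two bonds form, C3-C2 and C7-O6. C2-O6 drops to a single bond, C3-C9 and C8-C7 each drop to a single bond, and C9-C8 rises to a double bond. The oxygen between C3 and C7 stays where it is, and it bridges the new skeleton in the product. The step drawn here, read from left to right, is a hetero-Diels-Alder reaction of a diene with a heterodienophile.

Where does the saddle point come from? It was optimised at B3LYP-D3(BJ)/def2-SVP, along with the minima on both sides, and every other level here is a single point on those same structures. That leaves you two questions. How high is the barrier at each level, and how far does the number differ from one level to the next?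

Unless the sentence names something else, read every energy as electronic energy at B3LYP-D3(BJ)/def2-SVP in the gas phase and every barrier as measured from the separated molecules. On its own geometry, the step has a 21.9 kcal/mol barrier at B3LYP-D3(BJ)/def2-SVP in the gas phase, in electronic energy, above the separated molecules. What do the other levels put on this saddle point? Your first single point carries a 31.8 kcal/mol barrier at B3LYP/def2-SVP//B3LYP-D3(BJ)/def2-SVP in the gas phase, in electronic energy, above the separated molecules. The second one, on the same structures, carries a 23.1 kcal/mol barrier at ωB97X-D/def2-SVP//B3LYP-D3(BJ)/def2-SVP in the gas phase, in electronic energy, above the separated molecules. The third carries a 23.9 kcal/mol barrier at ωB97M-V/def2-TZVP//B3LYP-D3(BJ)/def2-SVP in the gas phase, in electronic energy, above the separated molecules.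

And the two ends of the step? The geometry's own level gives a reaction energy of 4.0 kcal/mol at B3LYP-D3(BJ)/def2-SVP in the gas phase, in electronic energy, between the separate, relaxed molecules of the two sides. Take the single points in the same order, and you meet a reaction energy of 13.7 kcal/mol at B3LYP/def2-SVP//B3LYP-D3(BJ)/def2-SVP in the gas phase, in electronic energy, between the separate, relaxed molecules of the two sides. The next entry is a reaction energy of -0.4 kcal/mol at ωB97X-D/def2-SVP//B3LYP-D3(BJ)/def2-SVP in the gas phase, in electronic energy, between the separate, relaxed molecules of the two sides. Then comes a reaction energy of 0.1 kcal/mol at ωB97M-V/def2-TZVP//B3LYP-D3(BJ)/def2-SVP in the gas phase, in electronic energy, between the separate, relaxed molecules of the two sides.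

Now go back to the barrier and set each level against the geometry's own. How large is each gap? From B3LYP-D3(BJ)/def2-SVP to B3LYP/def2-SVP//B3LYP-D3(BJ)/def2-SVP the barrier, counted from the separated molecules, rises by 9.9 kcal/mol; both barriers are in electronic energy in the gas phase. For the second single point, from B3LYP-D3(BJ)/def2-SVP to ωB97X-D/def2-SVP//B3LYP-D3(BJ)/def2-SVP the barrier, counted from the separated molecules, rises by 1.2 kcal/mol; both barriers are in electronic energy in the gas phase. For the third, from B3LYP-D3(BJ)/def2-SVP to ωB97M-V/def2-TZVP//B3LYP-D3(BJ)/def2-SVP the barrier, counted from the separated molecules, rises by 2.0 kcal/mol; both barriers are in electronic energy in the gas phase. The path computed for this step runs through the exo saddle point, though the endo one is lower in energy.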